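How much does the barrier for this step change when I swap the level of theory?

Let us start from the bonds. In `CC(=O)C[C@:2]1([Br:9])[N:8]=[N:7]1>>CC(=O)C[C:2][Br:9].[N:8]#[N:7]` the bonds that have to break are C2-N8 and C2-N7. Both belong to a ring of three atoms in the reactant, made up of C2, N7 and N8. N8-N7 is drawn double in that ring and triple in the departing molecule. C2 keeps Br9 and the methylene group that leads on to the ketone group. In the product those are its only two neighbours. The step drawn here, read from left to right, is a loss of dinitrogen from a diazirine to a carbene.

To put a height on that step, we need a saddle point between the two sides. The saddle point and the minima on both sides were optimised at B3LYP-D3(BJ)/def2-SVP, and every other level is a single point on those same geometries. Barriers are counted from the reactant at its lowest located minimum; unless something else is named they are given in electronic energy, in the gas phase, at B3LYP-D3(BJ)/def2-SVP. Your question now splits into three. What does going to each other level do to the barrier? How high is the barrier at each level? And what reaction energy does each level give?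

Take the shifts, going through the levels by name. For the level that opens the series, with B3LYP-D3(BJ)/def2-SVP as the reference, B3LYP/6-31G(d)//B3LYP-D3(BJ)/def2-SVP gives a barrier, counted from the reactant at its lowest located minimum, that is 2.5 kcal/mol lower, in electronic energy in the gas phase. Changing the basis set alone, with B3LYP-D3(BJ)/def2-SVP as the reference, B3LYP-D3(BJ)/def2-TZVP//B3LYP-D3(BJ)/def2-SVP gives a barrier, counted from the reactant at its lowest located minimum, that is 5.3 kcal/mol lower, in electronic energy in the gas phase. A new name comes next, and with B3LYP-D3(BJ)/def2-SVP as the reference, M06-2X/6-31G(d)//B3LYP-D3(BJ)/def2-SVP gives a barrier, counted from the reactant at its lowest located minimum, that is 5.9 kcal/mol higher, in electronic energy in the gas phase. Two names remain. For the one, with B3LYP-D3(BJ)/def2-SVP as the reference, ωB97M-V/def2-TZVP//B3LYP-D3(BJ)/def2-SVP moves the barrier, counted from the reactant at its lowest located minimum, by no more than 0.3 kcal/mol, which counts as about the same, in electronic energy in the gas phase. For the other, with B3LYP-D3(BJ)/def2-SVP as the reference, ωB97X-D/def2-SVP//B3LYP-D3(BJ)/def2-SVP gives a barrier, counted from the reactant at its lowest located minimum, that is 7.1 kcal/mol higher, in electronic energy in the gas phase.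

Now for the barriers themselves, in the same order, with the geometry's own level at the head. One set of structures, the saddle point and the minima on both sides as optimised at B3LYP-D3(BJ)/def2-SVP, gives a barrier in electronic energy above the reactant at its lowest located minimum in the gas phase of 35.0 kcal/mol at B3LYP-D3(BJ)/def2-SVP, 32.5 kcal/mol at B3LYP/6-31G(d), 29.7 kcal/mol at B3LYP-D3(BJ)/def2-TZVP, 40.9 kcal/mol at M06-2X/6-31G(d), 35.3 kcal/mol at ωB97M-V/def2-TZVP and 42.1 kcal/mol at ωB97X-D/def2-SVP.

Now the reaction energies, again in that order, with the reactant on one side and the carbene and dinitrogen on the other. The geometry's own level opens the series with a reaction energy of 13.6 kcal/mol between the separate, relaxed molecules of the two sides, in electronic energy at B3LYP-D3(BJ)/def2-SVP in the gas phase. Next comes a reaction energy of 9.3 kcal/mol between the separate, relaxed molecules of the two sides, in electronic energy at B3LYP/6-31G(d)//B3LYP-D3(BJ)/def2-SVP in the gas phase. Changing the basis set alone leads to a reaction energy of 5.7 kcal/mol between the separate, relaxed molecules of the two sides, in electronic energy at B3LYP-D3(BJ)/def2-TZVP//B3LYP-D3(BJ)/def2-SVP in the gas phase. The new name then brings a reaction energy of 18.0 kcal/mol between the separate, relaxed molecules of the two sides, in electronic energy at M06-2X/6-31G(d)//B3LYP-D3(BJ)/def2-SVP in the gas phase. The fifth entry is a reaction energy of 8.5 kcal/mol between the separate, relaxed molecules of the two sides, in electronic energy at ωB97M-V/def2-TZVP//B3LYP-D3(BJ)/def2-SVP in the gas phase. The sixth and final entry is a reaction energy of 17.4 kcal/mol between the separate, relaxed molecules of the two sides, in electronic energy at ωB97X-D/def2-SVP//B3LYP-D3(BJ)/def2-SVP in the gas phase.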